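Let us begin with what the forecaster could see, and what not. It had the two drawn reactants, `C[C:4]#[CH:5]` and `C[CH2:9][CH:8]=O`, the drawn product `C/[C:4](=[CH:5]/[CH2:9]C)[CH:8]=O`, and the bonds that change. It saw none of the numbers that come below.

What do the structures alone tell you? In the aldehyde, C9 is bonded to the carbonyl carbon C8. In the alkyne, C4 bears a methyl group and C5 bears a hydrogen. In the product C9 sits on C5 and C8 sits on C4. So C9-C5 forms, C8-C4 forms and C9-C8 breaks. The drawn triple bond of the alkyne is a double bond in the product. The four labelled atoms make a ring of four at the transition state.

How did the forecaster reason from there? The forecaster argued that adding a single bond over a pi bond through a ring of four should be electronically unfavourable. It reasoned that the orbital phases would be out of phase in such a ring. The forecaster thought the formyl group and the methyl group on the alkyne could help somewhat, and it thought this help would not rescue the four-centre arrangement. The forecaster concluded that the barrier should be of the size of homolysis of the aldehyde's own carbon-carbon bond.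

And where would the transition state lie? The forecaster reasoned that one single bond and one pi bond would be traded for two single bonds and a conjugated enal, so it expected a product below the reactants in energy. The forecaster weighed that against two bonds forming while one breaks, and it expected a central transition state. It expected C9-C8 to be stretched there and C9-C5 to be partly closed.

Now to the calculation, and you need the conventions before any number. For everything below, the level is B3LYP-D3/TZVP in the gas phase and the energies are given in electronic energy, unless something else is named; a barrier is counted from the separate reactants, each as the data set optimised it on its own. The energies are the RGD1 data set's own, at B3LYP-D3/TZVP; the set assigned the saddle point to this reaction with a trained classifier and reports no path followed from it at a DFT level; bond orders and charges are ours, at B3LYP-D3(BJ)/def2-SVP on the data set's geometries. One more definition: by bond order is meant the Wiberg bond order in the IAO basis, by charge the IAO charge, at B3LYP-D3(BJ)/def2-SVP on the data set's geometries.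

What does the ring look like at the saddle point? The calculation gives 2.24 Å for C9-C5 and 1.62 Å for C8-C4 and 1.92 Å for C9-C8 at the transition state. In bond orders it gives C9-C5 with a bond order of 0.26, C8-C4 with a bond order of 0.71 and C9-C8 with a bond order of 0.55. The alkyne bond appears as C4-C5 with a bond order of 2.09. On how far each has come: C9-C5 has made 26% of its change in bond order, and C8-C4 has made 68% of its change in bond order. For the breaking bond, C9-C8 has made 46% of its change in bond order. On the average, the three forming and breaking bonds have made 47% of their change in bond order on average.

How high is the climb? The calculation gives a 68.6 kcal/mol barrier in electronic energy at B3LYP-D3/TZVP in the gas phase (above the separate reactants, each as the data set optimised it on its own). For the two sides it gives a -37.4 kcal/mol reaction energy in electronic energy at B3LYP-D3/TZVP in the gas phase (between the molecules of the two sides, each as the data set optimised it on its own). For the way back it gives a reverse barrier in electronic energy at B3LYP-D3/TZVP in the gas phase (above the product as the data set optimised it on its own) that comes to 106.0 kcal/mol.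

Now go through the items one by one with me. On the barrier: the blind forecast of 68.0 kcal/mol for the barrier in electronic energy at B3LYP-D3/TZVP in the gas phase (above the separate reactants, each as the data set optimised it on its own) lies 0.6 kcal/mol under the calculated value and counts as a hit. On the place of the transition state: the blind forecast that the transition state would be central holds: the transition state is central. On the forming bond: the blind forecast of 2.15 Å for C9-C5 at the transition state is 0.09 Å shorter than the calculated value and counts as a hit. On the breaking bond: the forecast of 2.05 Å for C9-C8 is 0.13 Å longer than the calculated value and counts as a hit.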